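`C[C@@H:4](c1ncco1)[C:5](=O)[CH:1]=[N+:7]=[N-:3]>>C[C@@H:4](c1ncco1)[CH:1]=[C:5]=O.[N:7]#[N:3]`

`CCO[C@@H:4](C)[C:5](=O)[CH:1]=[N+:7]=[N-:3]>>CCO[C@@H:4](C)[CH:1]=[C:5]=O.[N:7]#[N:3]`

As drawn, from left to right, either reaction is a Wolff rearrangement.

Both reactions share one skeleton, an alpha-diazo ketone: C5 is the carbonyl carbon, C1 the diazo carbon with its one hydrogen, N7 the inner nitrogen and N3 the terminal one. On the other side of C5 stands C4, a stereocentre carrying a methyl group and a hydrogen. The bond changes are the same for both: C4-C1 forms, C4-C5 breaks and C1-N7 breaks, so C4 passes from C5 over to C1. C5-C1 rises to a double bond and N7-N3 to a triple bond. The one group that differs is the remaining substituent on C4. In the oxazol-2-yl member it is a five-membered ring holding one oxygen and one nitrogen, joined to C4 through the ring carbon between those two atoms. In the ethoxy member it is an ethyl chain joined to C4 through oxygen. Either way the group stands directly on C4, an atom that gains one bond and loses one. Products for each member: a ketene, in which C1 carries C4 and C5 keeps its oxygen, plus dinitrogen from N7 and N3.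

One set of geometries, from B3LYP-D3(BJ)/def2-SVP, serves both levels; two barriers that lie 1.0 kcal/mol or less apart count as too close to call; all barriers here are electronic energies in the gas phase; for either member a barrier is the height above the reactant at its lowest located minimum.

At B3LYP-D3(BJ)/def2-SVP, the oxazol-2-yl member has a barrier of 44.5 kcal/mol and the ethoxy member one of 44.9 kcal/mol; with 0.4 kcal/mol between the two, the barriers are too close to call.

At B3LYP-D3(BJ)/def2-TZVP the calculation gives 38.7 kcal/mol for the oxazol-2-yl member and 40.2 kcal/mol for the ethoxy member, a gap of 1.5 kcal/mol with the oxazol-2-yl member as the lower.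

With the change of level the oxazol-2-yl member's barrier moves by -5.8 kcal/mol and the ethoxy member's by -4.7 kcal/mol; the gap, the ethoxy member's barrier less the oxazol-2-yl member's, goes from +0.4 kcal/mol to +1.5 kcal/mol: a move of 1.1 kcal/mol.

Among 135 counted pairs that 108 reactions of the class form, the same change of level moves a barrier by 5.9 kcal/mol in the median and a pair's gap by 0.6 kcal/mol, sizes without sign; eight of ten gaps move by 1.1 kcal/mol or less; where the gap is called at B3LYP-D3(BJ)/def2-SVP, in 64 pairs, the order holds at B3LYP-D3(BJ)/def2-TZVP in 52, turns in none and is too close to call in 12; the count holds this pair too.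

For a further pair of this class, take the gap at B3LYP-D3(BJ)/def2-SVP as the estimate of the gap at B3LYP-D3(BJ)/def2-TZVP, usually to within 1.1 kcal/mol; the barriers themselves move at least twice as far: 5.9 kcal/mol in the median against 0.6 kcal/mol; what is counted is how the change of level carries through a pair, not the error of either level.

This pair's own move of the gap, 1.1 kcal/mol, lies within the 1.1 kcal/mol of eight in ten; the order of the two is too close to call at B3LYP-D3(BJ)/def2-SVP and called at B3LYP-D3(BJ)/def2-TZVP, with the oxazol-2-yl member the lower.

How often such an estimate holds was counted on some computed cases of the class; for further cases it may hold less often.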